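`[CH:5]#[N+:4][S-:6].c1coc([CH:2]=[O:7])n1`

Start with C5-C2 and S6-O7, the bonds that have to be made in `[CH:5]#[N+:4][S-:6].c1coc([CH:2]=[O:7])n1>>c1coc([C@H:2]2[CH:5]=[N:4][S:6][O:7]2)n1`, and ask what has to be broken. The step drawn here, read from left to right, is a 1,3-dipolar cycloaddition of a nitrile sulfide to a carbonyl group. This way round is one of two ways in which these two partners could add; calculation alone does not settle which way such partners take in an experiment.

What do you have on the left? One molecule is the nitrile sulfide, a chain of three heavy atoms. C5 is its carbon end, and C5-N4 is drawn as a triple bond. N4 carries a formal positive charge and S6 a formal negative charge. The other molecule is an oxazole ring with an aldehyde group on the ring carbon between the ring oxygen and the ring nitrogen. C2 is the aldehyde carbon and O7 is the aldehyde oxygen.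

And on the right? You now have one molecule, with a new ring of five atoms: C2, C5, N4, S6 and O7. C5-C2 is one new bond, and S6-O7 is the other. What is gone? No pair of atoms loses its connection outright. C2-O7 drops to a single bond, and C5-N4, a triple bond on the left, is drawn as a double bond on the right. The formal charges on N4 and S6 are gone from the drawing.

What sits at the reacting atoms? C5 carries a hydrogen. C2 carries a hydrogen and the oxazole ring, and the product is drawn with C2 as a stereocentre of one definite configuration.

The class is one in which two molecules become one; a single level serves throughout, B3LYP-D3(BJ)/def2-SVP in the gas phase, for geometries and harmonic frequencies too; a reaction energy here is the product side's energy less the reactant side's, taken between the separate, relaxed molecules of the two sides. For this step the calculation gives a reaction energy of -15.7 kcal/mol in electronic energy and of -11.8 kcal/mol with zero-point energy: its correction is +3.9 kcal/mol. Zero-point energy is what vibrations hold even at absolute zero; where two molecules join, part of their translation and rotation turns into new vibrations, which add to the product side's zero-point energy. Over 22,029 computed steps of every class in which two molecules become one (up to 28 non-hydrogen atoms), the median of the corrections is +4.5 kcal/mol and four in five fall between +3.4 kcal/mol and +5.6 kcal/mol; without a class to go by, the estimate is the electronic reaction energy plus 4.5 kcal/mol, give or take 1.1 kcal/mol. That margin comes from the classes counted, most of them cycloadditions, and holds less often outside them. For the 63 steps counted in this class alone the correction has a median of +3.7 kcal/mol and spans +3.1 kcal/mol to +4.6 kcal/mol in four cases of five; the step told here stands inside that range. The finer rule puts the reaction energy with zero-point energy of a further step of the class at its electronic reaction energy plus 3.7 kcal/mol, margin 0.9 kcal/mol, that range's farthest reach from its median; both margins are on the correction between the two kinds of energy, neither on the level's own error. The coarser rule, worked on this step, gives -11.2 kcal/mol where the calculation has -11.8 kcal/mol: 0.6 kcal/mol apart, inside the coarser rule's margin of 1.1 kcal/mol. The class's rule, worked likewise: -15.7 kcal/mol plus 3.7 kcal/mol gives -12.0 kcal/mol, 0.2 kcal/mol from the computed -11.8 kcal/mol, inside the class's margin of 0.9 kcal/mol; here the class's rule comes nearer. B3LYP-D3(BJ)/def2-SVP puts this step's electronic reaction energy too high: on the same geometries ωB97M-V/def2-TZVP gives -27.5 kcal/mol.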